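What could the forecaster see, and what not? It had the structures of the step and the bonds that change, but no number from the calculation. The step as drawn is this: `O(C)[c:6]1ccc([c:1]([O:2][C:3](C)([CH:10]=[CH2:5])C)[cH:7]1)-c1nc2nc(cc(c2c([nH]1)=O)C)C>>[C:3](=[CH:10][CH2:5][C@H:7]1[C:1](C(=CC=[C:6]1OC)c1nc2c(c(cc(C)n2)C)c(=O)[nH]1)=[O:2])(C)C`. As drawn, the step is a Claisen rearrangement of an allyl aryl ether.

What can be read off the drawing? In the reactant, O2 links the ring carbon C1 to C3, and C3 carries two methyl groups and the vinyl carbons C10 and C5. The ring carbon C7 lies between C1 and C6, and C6 bears the methoxy group. In the product, C5-C7 forms and C3-O2 breaks. O2-C1 turns into a double bond, C10-C3 becomes double, and C5-C10 turns into a single bond.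

What would a reader of these structures make of that? The forecaster reasoned that losing the benzene ring should make the step costly. The forecaster argued that the two methyl groups on C3 should weaken the carbon-oxygen bond. It reasoned that the methoxy group should donate into C7 and help modestly. The forecaster judged that a weak contact from the ring hydrogen on nitrogen to O2 should have a small net effect on the barrier. The forecaster concluded that these features should lower the cost. The forecaster pictured a dissociative transition state. It reasoned that the tertiary carbon-oxygen bond should cleave easily, and that the attack on C7 should remain weak, with both bonds long.

Before any energy can be weighed, its terms must be known. Barriers start from the reactant-side minimum, as gas-phase electronic energy. Both geometries and energies were produced by a neural network potential named OrbMol v2.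

How high is the barrier, then? The step faces a 30.5 kcal/mol barrier. The blind forecast of 29.0 kcal/mol for the barrier turned out 1.5 kcal/mol too low. The path began from a single starting conformer.

And the product side? The step comes with a reaction energy of 5.8 kcal/mol, from one end of the path to the other.

Next, what does the saddle point look like, bond by bond? Wiberg bond orders come from GFN2-xTB. Around C7 and C1, the computation gives a bond order of 1.19 for C1-C7 at the saddle point, a bond order of 1.26 for C7-C6 and a bond order of 1.43 for O2-C1. The allyl carbons show a bond order of 1.40 for C10-C3 and a bond order of 1.51 for C5-C10.

That leaves the two bonds drawn as breaking and forming. For the one that breaks, the computation yields a bond order of 0.23 for C3-O2. Its geometries show C3-O2 measuring 1.47 Å at the path's reactant end and C3-O2 measuring 2.20 Å in the transition state. The guess of 2.35 Å for C3-O2 proved 0.15 Å too long.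

And the one that forms? Its atoms show a bond order of 0.30 for C5-C7. The optimised structures have C5-C7 measuring 1.57 Å at the product end of the path and C5-C7 measuring 2.24 Å at the transition state. The forecast of 2.45 Å for C5-C7 ended up 0.21 Å too long. The potential was fitted to ωB97M-V with def2-TZVPD. The energy of the saddle point was lowered by three tenths of a kcal/mol, to agree with DFT on like steps. The drawing leaves out a hydrogen bond from a hydrogen on nitrogen to O2, present at all three points.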